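Bonds to keep track of in `COCC[C@:7]1([Cl:3])[N:6]=[N:5]1>>COCC[C:7][Cl:3].[N:6]#[N:5]`: C7-N6 and C7-N5 have to break, N6-N5 is drawn double on the left and triple on the right, and nothing has to be made between atoms that start apart. The step drawn here, read from left to right, is a loss of dinitrogen from a diazirine to a carbene.

Reactant: one neutral molecule built around a three-membered ring of one carbon and two nitrogens. The ring carbon is C7, and it has four bonds as drawn: one each to N6 and N5, one to Cl3, and one to a carbon of the side chain. It also carries a stereo mark in the drawing. N6 and N5 carry nothing beyond each other and C7, so all the substituents of the ring stand on C7.

The side chain is a methoxyethyl group: two methylene carbons in a row from C7, then an ether oxygen, then a methyl group. The ether oxygen stands two carbons away from C7, and none of the chain's bonds changes in this step. C7-Cl3 is drawn as a single bond on both sides, with Cl3 still on C7. No formal charge appears anywhere in the drawing, on either side.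

On the right stand two separate molecules: dinitrogen from N6 and N5, and the chain with C7 at its end, which now bears just two bonds, to Cl3 and to the methylene carbon. The ring is gone, and so is the stereo mark.

Electronic energies in the gas phase, barriers from the reactant at its lowest located minimum; both levels on geometries from B3LYP-D3(BJ)/def2-SVP. -2.3 kcal/mol: by so much this step's barrier moves from M06-2X/def2-TZVP, 38.0 kcal/mol, to ωB97M-V/def2-TZVP, 35.7 kcal/mol. Eight of ten of the 56 steps of its class computed alike show a move between -2.4 kcal/mol and -1.8 kcal/mol, with a median of -2.1 kcal/mol: this step lies inside that span. The barrier at M06-2X/def2-TZVP with the class's median added came within 0.3 kcal/mol of the barrier at ωB97M-V/def2-TZVP in eight of ten or more of these steps: allow for as much on a next step of the class. This step's own sum, 35.9 kcal/mol, misses its barrier at ωB97M-V/def2-TZVP by 0.2 kcal/mol: within the allowance; without the median added the miss is 2.3 kcal/mol; this step is one of the 56 steps counted.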